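The first reaction is drawn as `C/[C:9](=[N:7]/[O:1]N)[CH:11]=O>>C[C:9]#[N:7].N[O:1][CH:11]=O`, and the second reaction as `[CH3:2][CH2:10][O:5][CH:14]=[CH2:12]>>[CH2:2]=[CH2:10].[CH3:12][CH:14]=[O:5]`.

Start with the first reaction. What goes in is an oxime with an unusual oxygen. Carbon C9 carries a methyl group and a formyl group, whose carbon is C11, and C9 is double-bonded to the nitrogen N7. N7 is bonded to the oxygen O1, and O1 carries an amino group, which puts nitrogen, oxygen and nitrogen in a row. A synthetic chemist reads the arrow as a formyl transfer: the formyl group leaves C9 and ends up on O1. Two bonds break. C9-C11 is the link that ties the formyl group to the oxime carbon, and O1-N7 is the link between the oxime nitrogen and its oxygen. One bond forms, C11-O1. C9-N7 rises to a triple bond. What is there at the end that was absent at the start is a nitrile and a formate: acetonitrile, with C9 and N7 as its cyano group, and a formate whose oxygen O1 carries the amino group. The methyl group stays on C9, the carbonyl oxygen stays on C11 and the amino group stays on O1. Hydrogens sit on the methyl group, on C11 and on the amino nitrogen, and all of them stay where they are drawn. The reacting atoms C9, N7, O1 and C11 make up a ring of four atoms at the transition state. The calculation carries the formyl group across that ring, from C9 over to O1.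

The level is ωB97M-V/def2-TZVP on geometries from B3LYP-D3(BJ)/def2-SVP in the gas phase throughout; each barrier is counted from the minimum at the reactant end of the path. Temperature 298.15 K; zero-point and thermal terms from a frequency calculation at B3LYP-D3(BJ)/def2-SVP. The first reaction's barrier in kcal/mol: electronic energy 48.2; with zero-point energy 46.1; enthalpy 45.9; free energy (harmonic, 1 atm) 46.5; free energy (low modes after Grimme, 1 M) 46.5.

The second reaction starts from ethyl vinyl ether, with the oxygen O5 between an ethyl group and a vinyl group. The ethyl group is C10, bonded to O5, and C2, its methyl end. The vinyl group is C14, bonded to O5, and C12, a methylene end. Every hydrogen in the drawing sits on carbon: on C2, C10, C14 and C12. Read across the arrow, the hydrogen H2 travels from C2 to C12, so C2-H2 breaks and C12-H2 forms. C10-O5 breaks as well, and the ethyl group comes away as ethylene, with C10-C2 rising to a double bond. On the far side of the oxygen, C14-O5 rises to a double bond and C14-C12 drops to a single bond. That turns the vinyl ether part into acetaldehyde, with H2 now in its methyl group. Every atom of the ether reappears across the arrow, and only the connections change. The ring at the transition state has six atoms: H2, C2, C10, O5, C14 and C12.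

The second reaction's barrier in kcal/mol: electronic energy 49.9; with zero-point energy 45.6; enthalpy 45.2; free energy (harmonic, 1 atm) 46.4; free energy (low modes after Grimme, 1 M) 46.1.

Side by side, with a formyl group on the move in one drawing and a hydrogen on the move in the other, in the second reaction a hydrogen is among the atoms whose bonds form or break, in the first reaction none is; both start from one molecule and end as more than one; the two are paired because their electronic barriers lie within 5.0 kcal/mol, their heavy atoms within three, they share no molecule and are not of one class. The drawings have a few features in common. In both, something travels across a ring of reacting atoms, and in both a new multiple bond stands at the end: the triple bond of the nitrile in the first reaction, the double bonds of ethylene and of acetaldehyde in the second. They part in plenty of other ways. The first reaction carries nitrogen at two places and the second carries none. The first reaction has a carbonyl group going in and coming out again, while the second builds its carbonyl group from the ether oxygen. The hydrogens of the first reaction sit on carbon and on nitrogen, those of the second on carbon alone. The rings at the two transition states differ in size as well.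

From 1 atm to 1 M neither free-energy barrier moves: in each reaction one species becomes one saddle point. Apart from the standard state, the last step moves the first reaction's barrier by about 0.0 and the second's by about -0.2 kcal/mol: the low modes' treatment after Grimme.

In electronic energy the second reaction's barrier is the higher by 1.7 kcal/mol; in free energy (low modes after Grimme, 1 M) the two lie within 1.0 kcal/mol of each other: the gap has closed to within that mark. Step by step, the first reaction's barrier less the second's changes by +2.2 with zero-point energy, by +0.2 on the way to enthalpy, by -0.6 on the way to free energy and by +0.3 kcal/mol in the last step: together +2.1 kcal/mol, from -1.7 kcal/mol in electronic energy to +0.4 kcal/mol in free energy (low modes after Grimme, 1 M); a plus raises the first reaction's barrier against the second's. No other step moves the gap as far as zero-point energy does; that step leads in 81 of every 100 pairs of this kind (a hydrogen at the changing bonds in one reaction alone; both from one molecule to more than one) chosen as this one is, computed alike, in which one step leads at all; zero-point energy and the step to free energy pull against each other. Zero-point energy shifts the second reaction's barrier by -4.3 and the first reaction's by -2.1 kcal/mol; the lower of the two steps is the second reaction's.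

In the second reaction the bond C2-H2 sits at the methyl end of the ethyl group, on the carbon next to C10, which carries O5.

Before anything changes the first reaction has six bonds to hydrogen as drawn, the second eight. Above 2,500 cm-1 the first reaction has six modes in the reactant and six at the saddle point, the second eight and seven; in both the first count equals the number of bonds to hydrogen atoms; in the second reaction one bond to hydrogen breaks, C2-H2, and one such mode is missing at the saddle point; in the first reaction none breaks and none is missing. The first reaction's zero-point step has -0.2 from the modes above 2,500 cm-1 and -1.9 kcal/mol from all other modes together, the second's -4.1 and -0.2 kcal/mol: the part of the modes above 2,500 cm-1 is the lower in the second reaction. As in 82 of 100 pairs of this kind, the reaction with a hydrogen among the atoms whose bonds form or break has the lower zero-point step; this share is counted over all pairs of the kind, and asks only which zero-point step is the lower. Stretches of bonds to hydrogen make up the modes above 2,500 cm-1; the second reaction's saddle point has one such stretch fewer than the reactant, that of the bond to hydrogen that breaks, and that stretch's zero-point energy comes off the barrier; the modes above 2,500 cm-1 put 3.9 kcal/mol between the two zero-point steps, and all other modes together close 1.7 kcal/mol of that gap again.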